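Start at the reactant end of the path and accept only what the drawing shows. Two separate molecules stand there, and the step as drawn is `CC(=O)[N-:8]/[N+:9](C)=[N:5]/C.C/[CH:2]=[CH:6]/CC#N>>CC(=O)[N:8]1[N:9](C)[N:5](C)[C@H:2](C)[C@H:6]1CC#N`. The step drawn here, read from left to right, is a 1,3-dipolar cycloaddition of an azimine to an alkene.

Look at the azimine, `CC(=O)[N-:8]/[N+:9](C)=[N:5]/C`. Its three nitrogens form a chain: N8, N9, N5. N8 bears the acetyl group and the formal negative charge, N9 bears a methyl group and the formal positive charge, and N5 bears the second methyl group and is joined to N9 by a double bond. Now the alkene, `C/[CH:2]=[CH:6]/CC#N`. C2 bears a methyl group, C6 bears the cyanomethyl group, and these two carbons share the double bond.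

Which atoms does the drawing join? N5 meets C2, and N8 meets C6. The new bonds are N5-C2 and N8-C6. C2-C6 drops to a single bond, and N5-N9 drops to a single bond. The product, `CC(=O)[N:8]1[C@H:6](CC#N)[C@@H:2](C)[N:5](C)[N:9]1C`, holds a ring of five atoms, N8, N9, N5, C2 and C6, and its formal charges are gone. The acetyl group stays on N8, and each methyl group stays on its atom. The drawing gives no distance and no energy. At the transition state the reacting atoms form a ring of five atoms, and the calculation has it endo, with the methyl group on C2 as reference.

For all that comes next, the level is B3LYP-D3(BJ)/def2-SVP in the gas phase and the energies are given in electronic energy, unless something else is named; a barrier is counted from the complex of the two partners. Throughout, by bond order is meant the Wiberg bond order in the IAO basis, by charge the IAO charge.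

How far apart are N5 and C2, and N8 and C6, near the start? At 2% of the stretch of the path in which the bonds change the electronic energy at B3LYP-D3(BJ)/def2-SVP in the gas phase is 6.1 kcal/mol above the complex of the two partners, with N5-C2 at 2.75 Å (bond order 0.05), N8-C6 at 2.61 Å (0.06).

Where does the transition state lie? The transition state lies at 59% of the stretch of the path in which the bonds change. Does it lean towards either end of the path? Judged by how far the bond changes have come, the transition state is central. Along the path the bonds change in one stage.

How high is that transition state? The climb comes out as a 16.2 kcal/mol barrier in electronic energy above the complex of the two partners at B3LYP-D3(BJ)/def2-SVP in the gas phase. Beside it stands a 21.1 kcal/mol barrier in electronic energy above the complex of the two partners at ωB97M-V/def2-TZVP//B3LYP-D3(BJ)/def2-SVP in the gas phase.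

Past the transition state, what has become of N5-C2 and N8-C6? At 75% of the stretch of the path in which the bonds change the electronic energy at B3LYP-D3(BJ)/def2-SVP in the gas phase is 10.6 kcal/mol above the complex of the two partners, with N5-C2 at 1.85 Å (bond order 0.70), N8-C6 at 1.90 Å (0.63).

Finished there? At 75% of that stretch the path is not yet at its end: the energy there lies 36.9 kcal/mol above the minimum at the product end of the path. The calculation gives a reaction energy in electronic energy between the minima at the two ends of the path at B3LYP-D3(BJ)/def2-SVP in the gas phase that comes to -26.3 kcal/mol.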